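Notes to self on one step: `Fc1cccc([N:7]=[N+:6]=[N-:2])c1.O=C[CH:4]=[CH2:8]>>O=C[C@H:4]1[N:2]=[N:6][N:7](c2cccc(F)c2)[CH2:8]1`. The forecaster thought the aldehyde would leave the alkene electron-poor, with positive character on C8 and negative character building on C4. As drawn, from left to right, this step is a 1,3-dipolar cycloaddition of an azide to an alkene. Partner A is `[N-:2]=[N+:6]=[N:7]c1cccc(F)c1`, which bears N2, N6 and N7, and partner B is `[CH2:8]=[CH:4]C=O`, which bears C4 and C8.

Reading the drawing: N7 carries the aryl ring with its fluorine meta to the azide, C4 carries the formyl group, and C8 is the bare methylene end. Two bonds form, N7-C8 and N2-C4, and they close a ring of five atoms: C4, N2, N6, N7 and C8. C8-C4 drops to a single bond in the product, and N7-N6 drops to a single bond too.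

Back to the forecast. The forecaster wrongly pictured N2 as the nucleophilic end of the azide, when that end is really the aryl-bearing N7. By the same mistake, the forecaster judged N7 to be the more electrophilic-looking end, which in an azide is the terminal nitrogen, N2. It reasoned that this pairing would make N7-C8 the shorter forming bond at the saddle point and N2-C4 the longer. Both were expected to stay stretched beyond their product lengths. The forecaster reasoned that bond formation would be limited at the saddle point and that the geometry would be early. On the climb, the forecaster argued that the aldehyde would activate the alkene and that the meta fluorine would cost a little by slightly lowering the azide's nucleophilicity. The forecaster assumed that the s-cis aldehyde would add a small further cost. The forecaster concluded that the activation and these costs should offset each other in its barrier.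

Now the calculation, geometry before energies. The path runs in one stage, and the saddle point has a single imaginary frequency of 364i cm-1.

How long are the forming bonds there? On the aryl side the optimised structures have an N7-C8 distance of 1.46 Å at the product end of the path and an N7-C8 distance of 2.04 Å at the transition state. The forecast of 2.20 Å for N7-C8 turned out 0.16 Å too long. On the formyl side they have an N2-C4 distance of 1.49 Å at the product end of the path and an N2-C4 distance of 2.26 Å at the transition state. The forecast of 2.35 Å for N2-C4 turned out 0.09 Å too long, which counts as a hit. Side by side, N2-C4 at the transition state, 2.26 Å, is longer than N7-C8, 2.04 Å. The motion over the saddle point divides between the two: N7-C8 makes up 46% of the stretching of the two forming bonds in the imaginary mode, and N2-C4 makes up 54% of the stretching of the two forming bonds in the imaginary mode.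

How far have the bonds come at that point? By bond order is meant the Wiberg bond order in the IAO basis, by charge the IAO charge, at B3LYP-D3(BJ)/def2-SVP. The two new contacts carry an N7-C8 bond order of 0.39 at the transition state and an N2-C4 bond order of 0.30. The bonds of the starting molecules stand at an N7-N6 bond order of 1.39, a C8-C4 bond order of 1.49 and an N2-N6 bond order of 2.13. N7-C8 has made 40% of its change in bond order, and N2-C4 has made 31% of its change in bond order. The two forming bonds have made 35% of their change in bond order on average, with a synchronicity of 0.87 at the transition state. The blind forecast that the transition state would be early holds: the saddle point is early.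

Now the energies. Unless something else is named, an energy here is an enthalpy at ωB97M-V/def2-TZVP on geometries from B3LYP-D3(BJ)/def2-SVP in the gas phase and a barrier is counted from the separated molecules. Across the whole step the calculation has a reaction energy that comes to -25.2 kcal/mol between the separate, relaxed molecules of the two sides, in enthalpy at ωB97M-V/def2-TZVP//B3LYP-D3(BJ)/def2-SVP in the gas phase.

And how high is the climb? Look at what each partner pays at the saddle point: the electronic distortion energy of partner B at B3LYP-D3(BJ)/def2-SVP in the gas phase, 7.0 kcal/mol, is smaller than that of partner A, 18.9 kcal/mol. In the electronic split, the 18.9 kcal/mol of electronic energy to distort partner A, the 7.0 kcal/mol of electronic energy to distort partner B and the electronic interaction energy of -15.1 kcal/mol between them add up to the barrier of 10.8 kcal/mol in electronic energy above the separated molecules at B3LYP-D3(BJ)/def2-SVP in the gas phase.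

Back in enthalpy, the computed climb is a barrier that comes to 17.7 kcal/mol above the separated molecules, in enthalpy at ωB97M-V/def2-TZVP//B3LYP-D3(BJ)/def2-SVP in the gas phase. The blind forecast of 18.0 kcal/mol for the barrier in enthalpy above the separated molecules at ωB97M-V/def2-TZVP//B3LYP-D3(BJ)/def2-SVP in the gas phase turned out 0.3 kcal/mol too high, which counts as a hit.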